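How high is the barrier of this step, what does its transition state look like, and how close can a forecast from the drawings alone come?

Begin with what the forecaster could see: the two structures, the bonds that change, the level and the medium. It saw no number of the calculation. The step as drawn is `FC(F)(F)/[CH:2]=[CH:8]/[CH:9]=[CH2:3].N#Cc1cccc([CH:6]=[O:1])c1>>N#Cc1cccc([C@@H:6]2[C@H:2](C(F)(F)F)[CH:8]=[CH:9][CH2:3][O:1]2)c1`. The step drawn here, read from left to right, is a hetero-Diels-Alder reaction of a diene with a heterodienophile. Partner A is `[CH2:3]=[CH:9]/[CH:8]=[CH:2]/C(F)(F)F`, which bears C2, C3, C8 and C9, and partner B is `N#Cc1cccc([CH:6]=[O:1])c1`, which bears O1 and C6.

Read the drawing with care. C2 bears the trifluoromethyl group, and C3 is the methylene end of the diene. C6 is the aldehyde carbon, and it stands on the ring that carries the cyano group. C2-C6 forms and C3-O1 forms, so a ring of six atoms closes. In the drawn product C8-C9 rises to a double bond, while C2-C8, C9-C3 and C6-O1 each drop to a single bond.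

The forecaster reasoned that the trifluoromethyl group would drain the diene and that the cyano-substituted ring would drain the aldehyde. Neither partner should be a good donor, and the orbital gap should be wide. The forecaster assumed that a carbonyl partner would be reluctant. It concluded that this poor pairing would set the barrier.

For the lengths, the forecaster thought the oxygen lone pair would be the most nucleophilic site on the aldehyde. Attack of O1 on C3 should place negative character near the trifluoromethyl group, and the forecaster reasoned that this would stabilise it. Positive character at C6 would spread into the aryl ring. Attack the other way round would put positive character next to the trifluoromethyl group. The forecaster concluded that C3-O1 should be the shorter forming bond and that C2-C6 should be the longer one. It judged that the transition state would be central, with both bonds still clearly incomplete.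

Now the calculation. It locates a saddle point with a single imaginary frequency of 527i cm-1. Along the path the bonds change in one stage. The optimised structure has C2-C6 at 2.15 Å at the transition state. The forecast of 2.27 Å for C2-C6 proved 0.12 Å too long, which counts as a hit. For the second new bond, the same structure has C3-O1 at 1.89 Å. The forecast of 2.00 Å for C3-O1 proved 0.11 Å too long, which counts as a hit.

One convention comes next: by bond order is meant the Wiberg bond order in the IAO basis. How far have the bonds come at this point on the path? The two new bonds show a bond order of 0.41 for C2-C6 at the transition state and a bond order of 0.45 for C3-O1. Among the bonds the partners brought along, the saddle point shows a bond order of 1.39 for C6-O1 and a bond order of 1.47 for C8-C9. C2-C6 has made 42% of its change in bond order, and C3-O1 has made 47% of its change in bond order. On average the two forming bonds stand at 44% of their change in bond order. The blind forecast that the transition state would be central holds: this is a central transition state.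

That leaves the energy. What follows is electronic energy at B3LYP-D3(BJ)/def2-SVP in the gas phase, with each barrier counted from the separated molecules, wherever nothing else is named. The step as a whole comes with a reaction energy of -22.9 kcal/mol in electronic energy between the separate, relaxed molecules of the two sides at B3LYP-D3(BJ)/def2-SVP in the gas phase. For the climb, the calculation also offers a 14.9 kcal/mol barrier in electronic energy above the separated molecules at PBE0-D3(BJ)/def2-SVP//B3LYP-D3(BJ)/def2-SVP in the gas phase. Next comes a 23.7 kcal/mol barrier in electronic energy above the separated molecules at ωB97X-D/6-311+G(d,p)//B3LYP-D3(BJ)/def2-SVP in the gas phase. Finally the climb can be split into its parts: the 29.6 kcal/mol of electronic energy to distort partner A, the 11.5 kcal/mol of electronic energy to distort partner B and the electronic interaction energy of -24.2 kcal/mol between them add up to the barrier of 16.9 kcal/mol in electronic energy above the separated molecules at B3LYP-D3(BJ)/def2-SVP in the gas phase. The blind forecast of 31.0 kcal/mol for the barrier in electronic energy above the separated molecules at B3LYP-D3(BJ)/def2-SVP in the gas phase proved 14.1 kcal/mol too high.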